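`CC(=O)[N-:5][N+:4](C)=[CH2:7].C1CC1[CH:6]=[CH2:1]>>CC(=O)[N:5]1[N:4](C)[CH2:7][CH2:1][C@@H:6]1C1CC1`

`CC(=O)[N-:5][N+:4](C)=[CH2:7].COC(=O)[CH:6]=[CH2:1]>>COC(=O)[C@@H:6]1[N:5](C(C)=O)[N:4](C)[CH2:7][CH2:1]1`

One class holds both reactions shown: taken from left to right as drawn, either one is a 1,3-dipolar cycloaddition of an azomethine imine to an alkene.

The one change between the two structures is the group on C6: a cyclopropyl group in the cyclopropyl member, a methoxycarbonyl group in the methoxycarbonyl member. Two molecules stand on the left-hand side of each reaction. One of them, the same azomethine imine in both members, has a formal positive charge on N4, which carries a methyl group and a double bond to the methylene carbon C7, and a formal negative charge on N5, which carries an acetyl group. The other is an alkene with a double bond between its methylene end C1 and C6. One molecule stands on the right-hand side, and it contains a five-membered ring with two neighbouring nitrogen atoms. That ring runs from N5 through N4, C7, C1 and C6 back to N5. In both reactions the right-hand side has two bonds that the left-hand side lacks: the new bonds C7-C1 and N5-C6. C7-N4 drops to a single bond, C1-C6 drops to a single bond, and the formal charges on N4 and N5 are gone. On both sides the varied group stands directly on C6, an atom whose bonds change: on the left it is attached to an alkene carbon, on the right to a ring carbon bonded to N5 and C1.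

Both reaction energies are defined alike: the difference between the separate, relaxed molecules of the two sides, with the left-hand side subtracted; reaction energies are ranked with their signs, the more negative being the lower, and not ranked at 1.0 kcal/mol or less apart; the reaction energies compared come from the single level B3LYP-D3(BJ)/def2-SVP, for the gas phase; structures are not part of the comparison: reactants and products are those of B3LYP-D3(BJ)/def2-SVP, and so are the harmonic frequencies; the conditions behind a free energy are an ideal gas at 1 atm for each molecule, and 298.15 K; a product that is one molecule has less free motion than the two reactants had, and only the free energy counts that loss of entropy. In electronic energy the reaction energy of the cyclopropyl member is -48.9 kcal/mol and that of the methoxycarbonyl member -47.7 kcal/mol: the cyclopropyl member is lower in reaction energy by 1.2 kcal/mol. The cyclopropyl member's reaction energy in free energy amounts to -29.9 kcal/mol, the methoxycarbonyl member's to -29.6 kcal/mol; with a difference of 0.3 kcal/mol no lower member is named. Subtracting the cyclopropyl member's reaction energy from the methoxycarbonyl member's gives the energy of a formal exchange: the methoxycarbonyl member's reaction forwards, the cyclopropyl member's backwards. As the kind of energy changes, the cyclopropyl member's reaction energy shifts by +19.0 kcal/mol, the methoxycarbonyl member's by +18.1 kcal/mol; with its sign, the difference is +1.2 kcal/mol before and +0.3 kcal/mol after the change, 0.9 kcal/mol apart. Within the class (113 counted pairs from 146 reactions), the median shift of a reaction energy is 18.5 kcal/mol in size, the median change of a difference 0.6 kcal/mol; eight in ten differences change by 1.0 kcal/mol or less; 82 pairs can be ranked in electronic energy, and in free energy the ranking is unchanged in 72, reversed in none and lost, as too close, in 10; that count includes this pair. Given a further pair from this class, the difference in electronic energy is kept as the estimate in free energy, with 1.0 kcal/mol either way covering eight cases out of ten; the lower member stays the lower in 72 of 82 pairs that can be ranked; the 0.6 kcal/mol of a difference compares with 18.5 kcal/mol for a reaction energy on its own: at least double; the 1.0 kcal/mol reflects how the differences scatter, not how accurate the harmonic treatment is. The rule, applied to this pair, misses by 0.9 kcal/mol, within the 1.0 kcal/mol allowed; in electronic energy the lower reaction energy belongs to the cyclopropyl member; in free energy the call is too close.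

How often such an estimate holds was counted on some computed cases of the class; for further cases it may hold less often.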